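How much energy does this step demand of the three molecules that meet in it? The drawing comes before any answer: `C1C(C(C2CC2)=NOC[C@@H](CNc2cc(C)ccn2)[OH:6])C1.C[C:1]([n+:7]1cn(C)cc1)=O.O=[C:3]([O-:4])C(C)C>>N(=C(C1CC1)C1CC1)OC[C@H]([O:6][C:1](C)=O)CNc1cc(C)ccn1.[C:3]([OH:4])(C(C)C)=O.[n:7]1cn(C)cc1`. The drawing shows an acyl transfer from an acyl imidazolium ion to an alcohol, with a carboxylate taking the proton.

What can be read off the structures? In the substrate, O6 is a hydroxyl oxygen and carries H6. Its carbon bears one hydrogen and two methylene groups: one goes on to the nitrogen attached to the methylpyridine ring, the other to an oxygen bonded to an imine nitrogen, whose carbon bears two cyclopropyl rings. In the acetyl methylimidazolium, C1 is the acetyl carbonyl carbon, with a methyl group and the carbonyl oxygen beside N7, the ring nitrogen drawn with the positive charge. The ring of this ion has five atoms, two of them nitrogen, and one nitrogen carries a methyl group. In the isobutyrate, O4 is drawn with the negative charge and sits on C3. On the product side, O6 carries the acetyl group, O4 carries the former H6, and the methylimidazole is drawn neutral.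

So O6-C1 forms and H6-O4 forms, while C1-N7 breaks and O6-H6 breaks. What has to be known next? At the transition state, how close is O6 to C1, where does H6 stand between O6 and O4, and what remains of C1-N7? Each of these needs a number.

The optimised structure has 1.84 Å for O6-C1 and 1.21 Å for H6-O4 and 1.52 Å for C1-N7 and 1.21 Å for O6-H6 in the transition structure. What are those lengths to be compared with? The bonds that break measure C1-N7 at 1.45 Å at the path's start and O6-H6 at 0.99 Å at the path's start. The bonds that form measure O6-C1 at 1.36 Å at the end of the path and H6-O4 at 0.98 Å at the path's end.

Lengths alone leave open how much bonding each contact carries. Here the Wiberg bond orders are those of GFN2-xTB. The bonds that form show a bond order of 0.40 for O6-C1 in the transition state and a bond order of 0.43 for H6-O4. The bonds that break show a bond order of 0.81 for C1-N7 and a bond order of 0.39 for O6-H6. What of C3-O4, the carboxylate bond to the oxygen that takes H6? The computation shows a bond order of 1.33 for C3-O4.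

Only the energy remains to be asked about. Energies and geometries were taken from OrbMol v2 (a neural network potential). The potential approximates ωB97M-V/def2-TZVPD. A small network trained on related steps at the potential's target DFT level corrected each electronic energy. Here, counting starts at the minimum at the start of the path, in gas-phase electronic energy; in that minimum the molecules lie together as one complex. The demand of the step comes out as a barrier of 11.8 kcal/mol. And what lies on the other side of the saddle point? The computed step has a reaction energy of -15.0 kcal/mol from the first minimum to the last, with the products still together as one complex. Just one starting arrangement and conformer of the partners was followed. Zero-point energy is left out of the electronic energies, while a hydrogen moves in this step. At the end of this path the imidazole has left the carbon; a shallow tetrahedral adduct on the way is not ruled out at the reference level.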